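`C/[CH:10]=[CH:5]/C.CC(C)[C:1](=[O:7])[O:2][OH:4]`

Each carbon of the double bond, C10 and C5, bears one methyl group. In the peracid an isopropyl group sits on C1, which also carries O7 and O2; O2 is joined to O4, and O4 carries H4. The step as drawn is `C/[CH:10]=[CH:5]/C.CC(C)[C:1](=[O:7])[O:2][OH:4]>>C[C@@H:10]1[C@@H:5](C)[O:4]1.CC(C)[C:1]([OH:7])=[O:2]`. As drawn, from left to right, this step is an epoxidation of an alkene by a peracid (the Prilezhaev reaction). Three bonds form, C10-O4, C5-O4 and H4-O7, and two break, O4-H4 and O4-O2.

The forecaster reasoned that the methyl groups on C10 and C5 would raise the energy of the pi orbital. It expected a better nucleophile toward the electrophilic oxygen O4 and a moderate barrier above the complex of the partners. The forecaster reasoned that H4 would already be engaged with O7 at the saddle point and would still sit largely on O4. It concluded that H4-O7 would change before O4-H4. The forecaster pictured the O4-O2 bond and the carbon-oxygen distances as intermediate at the saddle point, and it concluded that the transition state would be central. The heavy atoms should reorganise first and the proton transfer should follow as a distinct later motion, and that would make a path in two stages through a single transition state.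

For what comes next, unless the sentence names something else, read every energy as electronic energy at B3LYP-D3(BJ)/def2-SVP in the gas phase and every barrier as measured from the complex of the two partners. Further, by bond order is meant the Wiberg bond order in the IAO basis, by charge the IAO charge.

Where on the path does the transition state lie? The transition state lies at 39% of the stretch of the path in which the bonds change. Around O4, the point at 39% of the stretch of the path in which the bonds change has an electronic energy at B3LYP-D3(BJ)/def2-SVP in the gas phase of 16.9 kcal/mol above the complex of the two partners, with 2.08 Å for C10-O4 (bond order 0.29), 2.11 Å for C5-O4 (0.28), 1.62 Å for H4-O7 (0.15), 1.01 Å for O4-H4 (0.71), 1.84 Å for O4-O2 (0.51). The climb to this saddle point comes out as a barrier of 26.1 kcal/mol in electronic energy above the complex of the two partners at ωB97M-V/def2-TZVP//B3LYP-D3(BJ)/def2-SVP in the gas phase. Beside it stands a barrier of 16.9 kcal/mol in electronic energy above the complex of the two partners at B3LYP-D3(BJ)/def2-SVP in the gas phase. The blind forecast of 15.0 kcal/mol for the barrier in electronic energy above the complex of the two partners at B3LYP-D3(BJ)/def2-SVP in the gas phase was 1.9 kcal/mol too low, which counts as a hit. On the place of the saddle point, the blind forecast that the transition state would be central does not hold: early or late is judged here by the bond orders: on average the several forming and breaking bonds have come 27% of their way at the transition state (early under 40%, late over 60%), which makes it early; the place on the way, in per cent of the stretch, is a second measure.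

How do the bonds change against one another along the path? Along the path C10-O4 and C5-O4 change together, and along the path O4-O2 changes before O4-H4. Turning to C10 and H4, along the path C10-O4 changes before H4-O7. Concerning the two bonds of H4, the blind forecast that H4-O7 would change before O4-H4 along the path does not hold: along the path H4-O7 and O4-H4 change together. For the form of the whole path, the forecast that the path would run in two stages does not hold: the path has a single stage.

With H4 and O4 in view, the point at 98% of the stretch of the path in which the bonds change has an electronic energy at B3LYP-D3(BJ)/def2-SVP in the gas phase of 29.9 kcal/mol below the complex of the two partners, with 1.57 Å for C10-O4 (bond order 0.85), 1.60 Å for C5-O4 (0.84), 1.02 Å for H4-O7 (0.68), 1.57 Å for O4-H4 (0.18), 2.31 Å for O4-O2 (0.02). The point at 98% of that stretch is not the path's end: its energy stands 26.1 kcal/mol above the minimum at the product end of the path. The step has a -56.0 kcal/mol reaction energy in electronic energy between the minima at the two ends of the path at B3LYP-D3(BJ)/def2-SVP in the gas phase.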